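A: The forecaster saw the drawn structures, `C=C[C@H](OC#N)c1cccc(F)c1` going to `O=C=NC/C=C\c1cccc(F)c1`, together with the bonds that change and the level and medium. It saw no energy, no length and no bond order from the calculation.

B: What do the drawings alone say?

A: With labels the step is `Fc1cccc([C@H:6]([CH:7]=[CH2:5])[O:9][C:3]#[N:1])c1>>Fc1cccc(/[CH:6]=[CH:7]\[CH2:5][N:1]=[C:3]=[O:9])c1`. N1-C5 forms and O9-C6 breaks. C6 carries the fluorophenyl ring and O9, and C5 is the methylene end of the vinyl group. N1, C3, O9, C6, C7 and C5 close a ring of six atoms at the transition state.

B: How did the forecaster argue toward a barrier?

A: The forecaster reasoned that the aryl ring on C6 should spread the partial positive character arising there as the carbon-oxygen bond stretches. It thought that this should ease the step. The forecaster judged that the fluorine would be too remote to matter. It expected such a rearrangement to go readily near ambient temperature, and it guessed its barrier from that.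

B: And the geometry?

A: The forecaster expected a long forming bond, since nitrogen should need no close contact with a terminal alkene carbon. The breaking bond was expected to be clearly stretched, which the forecaster thought would go with the benzylic support at C6. On position the forecaster reasoned that the coupled bond changes should be alike in progress, and it guessed a central transition state.

B: Then the calculated lengths. Where does the breaking bond stand?

A: The optimised structures have O9-C6 measuring 1.48 Å at the reactant end of the path and O9-C6 measuring 2.04 Å at the transition state. The forecast of 2.05 Å for O9-C6 is 0.01 Å longer than the calculated value and counts as a hit.

B: And the forming one?

A: At the saddle point the calculation finds N1-C5 measuring 2.56 Å, on the way to N1-C5 measuring 1.45 Å at the product end of the path. For this contact, the blind forecast of 2.25 Å for N1-C5 at the transition state is 0.31 Å shorter than the calculated value.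

B: How far have the two bonds come?

A: A word on terms: by bond order is meant the Wiberg bond order in the IAO basis, by charge the IAO charge, at B3LYP-D3(BJ)/def2-SVP. On that measure O9-C6 has covered 60% of the way to its product bond order at the transition state, while N1-C5 has covered 14% of the way to its product bond order. The two changes are thus less alike in progress than the forecaster expected, with the breaking bond ahead. Across the pair, the two forming and breaking bonds have made 37% of their change in bond order on average. As to where the saddle point lies on the path, the blind forecast that the transition state would be central does not hold: the transition state is early.

B: Now the energy. What is the convention?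

A: For everything that comes now, the level is ωB97M-V/def2-TZVP//B3LYP-D3(BJ)/def2-SVP in the gas phase and the energies are given in free energy (low modes after Grimme, 1 atm), unless something else is named; a barrier is counted from the minimum at the reactant end of the path. The step ends with a reaction energy in free energy (low modes after Grimme, 1 atm) between the minima at the two ends of the path at ωB97M-V/def2-TZVP//B3LYP-D3(BJ)/def2-SVP in the gas phase that comes to -27.2 kcal/mol.

B: And the height of the saddle point?

A: The climb comes out as a barrier of 16.8 kcal/mol in free energy (low modes after Grimme, 1 atm) above the minimum at the reactant end of the path at ωB97M-V/def2-TZVP//B3LYP-D3(BJ)/def2-SVP in the gas phase. Regarding that height, the blind forecast of 22.0 kcal/mol for the barrier in free energy (low modes after Grimme, 1 atm) above the minimum at the reactant end of the path at ωB97M-V/def2-TZVP//B3LYP-D3(BJ)/def2-SVP in the gas phase lies 5.2 kcal/mol over the calculated value.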